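Start where nothing has yet changed and ask only what the drawings show. One partner is `C=C[C:4]#[N+:7][O-:3]`, a vinyl group on C4, with C4 triply bonded to a positively charged N7 that carries the negatively charged O3. The other is `COC(=O)[C:1](F)=[CH2:2]`, in which C1 bears a fluorine and a methyl ester group and is doubly bonded to the methylene carbon C2. The product is `C=C[C:4]1=[N:7][O:3][C@@:1](F)(C(=O)OC)[CH2:2]1`, a ring of five atoms: C4, N7, O3, C1 and C2.

What must happen to get from one drawing to the other? C4-C2 forms and O3-C1 forms. C4-N7 drops to a double bond, and C2-C1 drops to a single bond. The vinyl group, the fluorine and the ester group remain where they were. At the transition state the reacting atoms form a ring of five atoms, and the ester carbonyl group is s-cis to the reacting C2-C1 double bond.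

The drawings say nothing further, and a sceptic has questions. Where do the atoms of the two new bonds stand near the start of the stretch in which the bonds change, and what has been paid in energy by then? How high is the top of the path, and where along the stretch does it come? Do the two new bonds change side by side or one after the other?

Before any number can be trusted, its meaning has to be fixed. On bonding, the bond orders are of Wiberg's kind, in the IAO basis. On energy, what follows is electronic energy at B3LYP-D3(BJ)/def2-SVP in the gas phase wherever nothing else is named, with each barrier counted from the complex of the two partners.

Now the reactant end. The things to look at are the two gaps that the new bonds must span, from C4 to C2 and from O3 to C1. In the calculation, at 2% of the stretch of the path in which the bonds change the electronic energy at B3LYP-D3(BJ)/def2-SVP in the gas phase is 7.4 kcal/mol above the complex of the two partners, with C4-C2 at 2.54 Å (bond order 0.07), O3-C1 at 2.64 Å (0.04).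

The next thing to know is the height of the top. The path's own level yields a barrier of 12.3 kcal/mol in electronic energy above the complex of the two partners at B3LYP-D3(BJ)/def2-SVP in the gas phase. Does a second level on the same geometries return the same figure? There the top amounts to a barrier of 15.9 kcal/mol in electronic energy above the complex of the two partners at ωB97M-V/def2-TZVP//B3LYP-D3(BJ)/def2-SVP in the gas phase.

And where is that top located? On the computed path, the transition state comes at 27% of the stretch of the path in which the bonds change.

Past the top, the same two gaps deserve another look, together with the energy, at a point near the middle of the stretch. As computed, at 52% of the stretch of the path in which the bonds change the electronic energy at B3LYP-D3(BJ)/def2-SVP in the gas phase is 1.3 kcal/mol above the complex of the two partners, with C4-C2 at 1.80 Å (bond order 0.74), O3-C1 at 2.22 Å (0.38).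

One question remains, and two points do not decide it for the whole path: what is the sequence of the two new bonds? Each bond has its own midpoint along the stretch. For the carbon-carbon bond, C4-C2 is half changed at 38% of the stretch of the path in which the bonds change. For the carbon-oxygen bond, O3-C1 is half changed at 63% of that stretch. As for the sequence itself, along the path C4-C2 changes before O3-C1.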